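A: How high is the barrier in this step?

B: Look at the drawing before the number. `[Pd:4](<-[P:6](C)(C)c1ccccc1)([CH2:2][CH2:1]c1c(cc(cc1)CNC(=O)Cc1c(n[nH]c1C)C)C(F)(F)F)[Cl:5]>>[PdH:4]<-1(<-[P:6](c2ccccc2)(C)C)([Cl:5])<-[CH2:2]=[CH:1]1c1c(C(F)(F)F)cc(cc1)CNC(=O)Cc1c(C)[nH]nc1C`

A: Where do the numbers come from?

B: Both geometries and energies were taken from the neural network potential OrbMol v2.

A: What kind of step is it?

B: The step is a beta-hydride elimination at palladium.

A: Which bonds change?

B: As drawn, Pd4-H1 forms, and C1-H1 breaks; C1 joins Pd4 as part of the bound alkene.

A: What sits on the metal?

B: In the starting complex Pd4 bears dimethylphenylphosphine and chloride. At the start H1 and C1 are held by Pd4 in an agostic contact that is not drawn. C1 also carries a benzene ring with a trifluoromethyl group beside the attachment point, and a side chain leads from that ring through an amide to a pyrazole ring with methyl groups.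

A: How does the end form read?

B: An arrow marks a ligand atom that lends electrons to the metal, and arrows from neighbouring carbons stand together for one side-on hold. On Pd4, C2 lies opposite P6 at the start and the former H1 opposite Cl5 at the end, and no rearranged form was calculated.

A: Give me the forecast first.

B: The forecaster was given the kind of step, the drawing and a short note on the start, and no number, and it reasoned that the C1-H1 bond already filled the fourth site on Pd4, opposite Cl5, so H1 only had to slide onto the metal within one coordination sphere and the barrier had to be small. It judged that chloride pulled weakly on the site across from it, which left that place well suited to a forming hydride, while the alkene landing opposite the phosphine sat less comfortably, though that small phosphine crowded little. It took the benzylic hydrogen to be somewhat activated and the new alkene to gain conjugation with the ring, yet it reckoned that the ortho trifluoromethyl group twisted the ring a little and withdrew electrons, which left C1 poorer at supporting positive charge as the hydride departed and pushed the barrier up a little. It allowed that the electron-poor alkene held the metal reasonably well through back-donation, and it set the remote amide and pyrazole chain aside as a spectator. A neutral chloride complex, it thought, had a weaker agostic contact than a cationic one, so the start was not strongly stabilised. It placed the end a little uphill, as a carbon-hydrogen bond and a metal-carbon bond were traded for a metal hydride and an alkene contact. It pictured a late saddle point, with Pd4-H1 almost formed and C1-H1 well stretched.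

A: What stands behind the calculation?

B: OrbMol v2 imitates ωB97M-V/def2-TZVPD, and a small network trained at that level on similar steps corrected the electronic energies.

A: Now the energies.

B: Barriers start from the starting minimum, as gas-phase electronic energy. The step has a 5.6 kcal/mol barrier. A single initial conformer underlies the barrier. The guess for the barrier, 5.0 kcal/mol, was 0.6 kcal/mol too low. The step ends 1.8 kcal/mol above its start. The forecast of 2.0 kcal/mol for the end minus the start proved 0.2 kcal/mol too high. Electronic energies contain no zero-point energy, and a hydrogen moves in this step.

A: What do the bonds look like along the way?

B: C1-H1 is 1.23 Å at the outset and 1.64 Å at the top. On C1-H1 in the transition state the forecaster named 1.45 Å, which is 0.19 Å too short. At the top Pd4-H1 is 1.56 Å, at the finish 1.53 Å. On Pd4-H1 at the saddle the forecaster named 1.63 Å, which is 0.07 Å too long. At the outset Pd4-C1 is 2.28 Å, at the top 2.24 Å. Pd4-C2 is 2.02 Å at the outset, 2.12 Å at the top and 2.28 Å at the finish. C2-C1 passes from 1.47 Å at the outset to 1.40 Å at the top and to 1.36 Å at the finish. Pd4-P6 reads 2.29 Å at the top, against 2.35 Å at the outset and 2.24 Å at the finish. Pd4-Cl5 moves from 2.32 Å at the outset to 2.37 Å at the top and to 2.41 Å at the finish. At the top the angle P6-Pd4-H1 is 92°, at the finish 83°.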